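`CC(C)[C@H:8]1[O:7][C@H:9]1C`

Which bonds have to be made and broken between C8, C9 and H9 in `CC(C)[C@H:8]1[O:7][C@H:9]1C>>CC(C)[CH2:8][O+:7]=[C-:9]C`? The steps of one class all share one pattern of changing bonds between the same elements; in this step a carbon-hydrogen bond forms, a carbon-carbon bond breaks, a carbon-hydrogen bond breaks and a carbon-oxygen single bond becomes a double bond; the members are steps that start from one molecule, taken from two public data sets and computed anew. In the steps of one class the same bonds change and the same ones share an atom; the members have at most 10 non-hydrogen atoms.

What is the starting molecule? It is an epoxide: a three-membered ring of one oxygen and two carbons. O7 is the oxygen, and C8 and C9 are the ring carbons. C8 carries an isopropyl group and one hydrogen. C9 carries a methyl group and H9, the hydrogen that changes its place.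

What has to happen at these atoms? C8-C9 breaks, which opens the ring. C9-H9 breaks and C8-H9 forms in the same step, so H9 passes from C9 to C8. O7-C9 rises to a double bond.

What is new in the product? C8 is now a methylene carbon, and with the isopropyl group it forms an isobutyl group on O7. O7 now bears a formal positive charge, and C9 bears a formal negative charge, the methyl group and no hydrogen.

In this class one molecule passes through the saddle point; level, geometries and harmonic frequencies: B3LYP-D3(BJ)/def2-SVP, gas phase; both barriers count from the minimum at the reactant end of the path. Zero-point energy is what a molecule's vibrations keep at absolute zero; a barrier takes in its change from starting point to saddle point. This step's barrier: 79.2 kcal/mol in electronic energy, 75.2 kcal/mol with zero-point energy; the correction is -4.0 kcal/mol. 199 of this class's steps give a median correction of -4.3 kcal/mol; their middle four fifths span -5.3 kcal/mol to -3.2 kcal/mol; the step told here lies inside that range. Taking 4.3 kcal/mol off the electronic barrier of each of these steps gave the one with zero-point energy to within 1.1 kcal/mol in at least four cases in five: the margin to keep. Checked on this step itself: 74.9 kcal/mol from the rule, 75.2 kcal/mol from the calculation, a distance of 0.3 kcal/mol, inside the margin.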